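Let us put the two structures side by side on the whiteboard and read them slowly. The starting material is `C/[C:5]([C:8](N)=[CH2:6])=[CH:3]\O`, an open chain, and what comes out is `C[C:5]1=[C:8](N)[CH2:6][CH:3]1O`, a ring. Four carbon atoms take part. C3 is a chain end that carries one hydrogen and the hydroxyl group. Its neighbour C5 carries the methyl group. C8, joined to C5, carries the amino group, and C6 is the methylene end beyond it. So every reacting carbon except C6 has a substituent of its own, and two of these substituents are bound through a heteroatom.

Now the bonds. In the chain, C5-C3 is drawn double and drops to a single bond in the ring. C8-C6 is drawn double as well and drops to a single bond. Between them, C8-C5 is drawn single and rises to a double bond. The two chain ends are joined, so C3-C6 forms, and the ring that closes has four atoms, the same four that make up the ring of reacting atoms at the transition state.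

What do we want to know as we walk along the path? How long is C3-C6 at each place where we stop, and what does the molecule cost in energy there? Where on the way does the transition state lie? How high is the barrier? And does the path run in one go or with a pause?

We need our conventions for this: the bond orders are of Wiberg's kind, in the IAO basis, and the level is B3LYP-D3(BJ)/def2-SVP in the gas phase and the energies are given in electronic energy, unless something else is named; a barrier is counted from the minimum at the reactant end of the path.

As to the overall form, the path runs in one stage. We begin near the reactant end and look at the gap between the hydroxyl-bearing carbon and the methylene end: 26% into the stretch of the path in which the bonds change, the electronic energy at B3LYP-D3(BJ)/def2-SVP in the gas phase stands at 19.6 kcal/mol above the minimum at the reactant end of the path; C3-C6 is 2.52 Å long (bond order 0.16).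

The next thing to ask is where the new bond reaches its midpoint. The calculation says that C3-C6 is half changed at 59% of the stretch of the path in which the bonds change. For the top of the path, the calculation finds that the transition state comes at 60% of that stretch, and judged by how far the bond changes have come, the transition state is central.

How high is that top? For the climb the calculation gives a barrier of 31.5 kcal/mol in electronic energy above the minimum at the reactant end of the path at B3LYP-D3(BJ)/def2-SVP in the gas phase. On the same geometries, the second method gives a barrier of 32.9 kcal/mol in electronic energy above the minimum at the reactant end of the path at ωB97M-V/def2-TZVP//B3LYP-D3(BJ)/def2-SVP in the gas phase.

What remains is the product end of the stretch. There we look once again at the two former chain ends, now ring neighbours, and at the energy still stored in the molecule: 99% into the stretch of the path in which the bonds change, the electronic energy at B3LYP-D3(BJ)/def2-SVP in the gas phase stands at 15.1 kcal/mol above the minimum at the reactant end of the path; C3-C6 is 1.68 Å long (bond order 0.90).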